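Start with the groups on the reacting atoms in `C/[N+:2]([O-:7])=[CH:6]/C1CC1.COCC[C:8]#[CH:1]>>COCC[C:8]1=[CH:1][O:7][N:2](C)[C@@H:6]1C1CC1`. In the first molecule, N2 carries a methyl group and is bonded to O7, which bears the formal negative charge. C6 is double-bonded to N2 and carries a cyclopropyl ring and one hydrogen. In the second molecule, C8 carries a methoxyethyl chain and C1 carries one hydrogen.

The step drawn here, read from left to right, is a 1,3-dipolar cycloaddition of a nitrone to an alkyne.

Which bonds change? C6-C8 forms, O7-C1 forms, C8-C1 drops to a double bond, and C6-N2 drops to a single bond. The product ring has five members.

What would you expect for the height of the climb? The forecaster reasoned that the chain on C8 was a weak donor and left the alkyne unactivated. The cyclopropyl group on C6 should push the barrier up somewhat. And where should the energy end up? The forecaster reasoned that two pi bonds would be traded for two sigma bonds, and it judged alkyne additions to be more exothermic than alkene ones.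

Now to the calculation. Before any energy, fix the convention: unless the sentence names something else, read every energy as electronic energy at ωB97M-V/def2-TZVP on geometries from B3LYP-D3(BJ)/def2-SVP in the gas phase and every barrier as measured from the separated molecules. The calculation gives a barrier of 16.9 kcal/mol at ωB97M-V/def2-TZVP//B3LYP-D3(BJ)/def2-SVP in the gas phase, in electronic energy, above the separated molecules. For this saddle point, the blind forecast of 17.0 kcal/mol for the barrier in electronic energy above the separated molecules at ωB97M-V/def2-TZVP//B3LYP-D3(BJ)/def2-SVP in the gas phase turned out 0.1 kcal/mol too high, which counts as a hit.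

Now you can walk through the kinds of energy. With zero-point energy included, the figure is a barrier of 18.3 kcal/mol at ωB97M-V/def2-TZVP//B3LYP-D3(BJ)/def2-SVP in the gas phase, in electronic energy with zero-point energy, above the separated molecules. The enthalpy of activation is the enthalpy of the transition state minus that of the reactants: electronic energy plus zero-point energy, thermal energy and the pressure-volume term. Enthalpy gives a barrier of 17.7 kcal/mol at ωB97M-V/def2-TZVP//B3LYP-D3(BJ)/def2-SVP in the gas phase, in enthalpy, above the separated molecules. Free energy brings a barrier of 32.0 kcal/mol at ωB97M-V/def2-TZVP//B3LYP-D3(BJ)/def2-SVP in the gas phase, in free energy (harmonic, 1 atm), above the separated molecules. Treat the low modes after Grimme and you reach a barrier of 32.4 kcal/mol at ωB97M-V/def2-TZVP//B3LYP-D3(BJ)/def2-SVP in the gas phase, in free energy (low modes after Grimme, 1 atm), above the separated molecules. What about the standard state? Change it and the harmonic treatment gives a barrier of 30.1 kcal/mol at ωB97M-V/def2-TZVP//B3LYP-D3(BJ)/def2-SVP in the gas phase, in free energy (harmonic, 1 M), above the separated molecules. The low-mode treatment then gives a barrier of 30.5 kcal/mol at ωB97M-V/def2-TZVP//B3LYP-D3(BJ)/def2-SVP in the gas phase, in free energy (low modes after Grimme, 1 M), above the separated molecules.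

From where do you count? So far every barrier has started from the separated molecules. The complex of the two partners offers a second zero, with a barrier of 22.3 kcal/mol at ωB97M-V/def2-TZVP//B3LYP-D3(BJ)/def2-SVP in the gas phase, in electronic energy, above the complex of the two partners. In free energy, that complex gives a barrier of 25.0 kcal/mol at ωB97M-V/def2-TZVP//B3LYP-D3(BJ)/def2-SVP in the gas phase, in free energy (harmonic, 1 M), above the complex of the two partners.

Where does the step lead? The calculation reaches a -47.6 kcal/mol reaction energy at ωB97M-V/def2-TZVP//B3LYP-D3(BJ)/def2-SVP in the gas phase, in electronic energy, between the separate, relaxed molecules of the two sides. The blind forecast of -45.0 kcal/mol for the reaction energy in electronic energy between the separate, relaxed molecules of the two sides at ωB97M-V/def2-TZVP//B3LYP-D3(BJ)/def2-SVP in the gas phase turned out 2.6 kcal/mol too high. The path ends with a -40.5 kcal/mol reaction energy at ωB97M-V/def2-TZVP//B3LYP-D3(BJ)/def2-SVP in the gas phase, in electronic energy, between the minima at the two ends of the path. The geometry method has a -38.1 kcal/mol reaction energy at B3LYP-D3(BJ)/def2-SVP in the gas phase, in electronic energy, between the minima at the two ends of the path.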